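`c1ccc(/[N:5]=[CH:1]/[CH:9]=[CH:4]\[CH3:8])cc1`

Let us start with what the drawing tells us. N5 carries a phenyl ring and is double-bonded to C1, which bears one hydrogen; C1 is joined to C9, C9 is double-bonded to C4, and C4 carries the methyl group whose carbon is C8, with H8 as the hydrogen we care about. So the imine nitrogen and the methyl group stand at the two ends of one five-atom chain. We write the step on the board as `c1ccc(/[N:5]=[CH:1]/[CH:9]=[CH:4]\[CH3:8])cc1>>c1ccc([NH:5]/[CH:1]=[CH:9]\[CH:4]=[CH2:8])cc1`. Reading across, H8-N5 forms and H8-C8 breaks, and along the chain the drawing moves the double bonds: C1-N5 drops to a single bond, C9-C1 rises to a double bond, C4-C9 drops to a single bond, C8-C4 rises to a double bond. As drawn, from left to right, this step is a [1,5] sigmatropic shift of hydrogen from a methyl group, cis to the imine carbon and facing the lone pair of nitrogen, to the nitrogen of a 1-azadiene, giving a dienamine.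

What would one expect from these structures alone? The forecaster reasoned that hydrogen shifts in open-chain dienes should have high barriers. It expected nitrogen to be a better landing place for hydrogen than carbon, and it expected the amino group in the product to help as well. The forecaster concluded that the barrier should come out a little below that of the all-carbon analogue. The forecaster argued that the carbon-hydrogen bond being lost would be weaker and less polar than the new nitrogen-hydrogen bond. It expected H8-C8 to change before H8-N5 on that account. The forecaster reasoned that the shifting double bonds would be coupled to the hydrogen motion. It expected a central transition state and a path in a single concerted stage.

Now we walk the path. A word on reading the numbers: unless the sentence names something else, read every energy as electronic energy at B3LYP-D3(BJ)/def2-SVP in the gas phase and every barrier as measured from the minimum at the reactant end of the path. The bond orders are of Wiberg's kind, in the IAO basis and the charges are IAO charges.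

Let us watch H8 between N5 and C8 on the climb: the point at 26% of the stretch of the path in which the bonds change has an electronic energy at B3LYP-D3(BJ)/def2-SVP in the gas phase of 17.1 kcal/mol above the minimum at the reactant end of the path, with 1.62 Å for H8-N5 (bond order 0.16), 1.15 Å for H8-C8 (0.75).

Where does the transition state lie? The transition state is reached at 43% of the stretch of the path in which the bonds change. The blind forecast that the transition state would be central holds: judged by how far the bond changes have come at the transition state, 50% on average (under 40% early, over 60% late), the transition state is central; the per cent of the stretch says where it lies on the way, which is another measure. On the form of the whole profile, the blind forecast that the path would run in one stage holds: the path runs in one stage.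

How high is the saddle? Here we have a barrier of 28.9 kcal/mol above the minimum at the reactant end of the path, in electronic energy at ωB97M-V/def2-TZVP//B3LYP-D3(BJ)/def2-SVP in the gas phase. The path's own profile carries a barrier of 25.0 kcal/mol above the minimum at the reactant end of the path, in electronic energy at B3LYP-D3(BJ)/def2-SVP in the gas phase. The blind forecast of 33.0 kcal/mol for the barrier in electronic energy above the minimum at the reactant end of the path at B3LYP-D3(BJ)/def2-SVP in the gas phase proved 8.0 kcal/mol too high.

Do H8-C8 and H8-N5 change together or one after the other? H8-C8 is half changed at 42% of the stretch of the path in which the bonds change, and H8-N5 is half changed at 44% of that stretch. H8-C8 and H8-N5 are about equally far along at the transition state. For the sequence of the two, the blind forecast that H8-C8 would change before H8-N5 along the path stays open: the calculation does not settle it.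

On the other side of the saddle we look again at H8-N5 and H8-C8: the point at 74% of the stretch of the path in which the bonds change has an electronic energy at B3LYP-D3(BJ)/def2-SVP in the gas phase of 11.6 kcal/mol above the minimum at the reactant end of the path, with 1.03 Å for H8-N5 (bond order 0.79), 1.78 Å for H8-C8 (0.09).

The path goes on beyond the point at 74% of that stretch: the energy there is still 11.6 kcal/mol above the minimum at the product end of the path. The calculation gives a reaction energy that comes to 0.0 kcal/mol between the minima at the two ends of the path, in electronic energy at B3LYP-D3(BJ)/def2-SVP in the gas phase.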